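In `CC[N-:9]/[N+:6](C)=[N:1]/C.C/[CH:4]=[CH:7]\C>>CC[N:9]1[N:6](C)[N:1](C)[C@@H:4](C)[C@H:7]1C`, N9 carries an ethyl group and the formal negative charge, N6 a methyl group and the formal positive charge, and N1 a methyl group and a double bond to N6, while C4 and C7 each carry one methyl group, cis across their double bond. As drawn, from left to right, this step is a 1,3-dipolar cycloaddition of an azimine to an alkene. Two bonds form, N1-C4 and N9-C7. N1-N6 and C4-C7 each drop to a single bond. The product is a five-membered ring of N9, N6, N1, C4 and C7.

The forecaster reasoned that an all-nitrogen dipole with alkyl groups throughout should be high in energy and eager to react. An alkene bearing only alkyl groups was expected to offer no especially good orbital match, yet the forecaster judged the azimine reactive enough to make up for that. For the reaction energy, the forecaster reasoned that two strong carbon-nitrogen sigma bonds would replace a carbon-carbon pi bond and a weak nitrogen-nitrogen pi bond, and that quenching the charge separation would add to the gain. Against this it expected costs from the lost delocalisation of the dipole, from lone-pair repulsion among three adjacent saturated nitrogens, and from eclipsing of the cis methyl groups. The forecaster concluded that the gain should outweigh these costs.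

What follows is electronic energy at ωB97M-V/def2-TZVP on geometries from B3LYP-D3(BJ)/def2-SVP in the gas phase, with each barrier counted from the separated molecules, wherever nothing else is named. The calculation gives a 29.1 kcal/mol barrier in electronic energy above the separated molecules at ωB97M-V/def2-TZVP//B3LYP-D3(BJ)/def2-SVP in the gas phase. The blind forecast of 12.0 kcal/mol for the barrier in electronic energy above the separated molecules at ωB97M-V/def2-TZVP//B3LYP-D3(BJ)/def2-SVP in the gas phase was 17.1 kcal/mol too low.

With zero-point energy included, the saddle point has a 30.6 kcal/mol barrier in electronic energy with zero-point energy above the separated molecules at ωB97M-V/def2-TZVP//B3LYP-D3(BJ)/def2-SVP in the gas phase. Next in the sequence stands a 29.8 kcal/mol barrier in enthalpy above the separated molecules at ωB97M-V/def2-TZVP//B3LYP-D3(BJ)/def2-SVP in the gas phase. The move to free energy brings a 43.7 kcal/mol barrier in free energy (harmonic, 1 atm) above the separated molecules at ωB97M-V/def2-TZVP//B3LYP-D3(BJ)/def2-SVP in the gas phase. The treatment of low modes after Grimme gives each vibration an entropy between that of a harmonic oscillator and that of a free rotor, closer to the rotor the softer the vibration, while zero-point energy and enthalpy stay harmonic. That treatment yields a 44.0 kcal/mol barrier in free energy (low modes after Grimme, 1 atm) above the separated molecules at ωB97M-V/def2-TZVP//B3LYP-D3(BJ)/def2-SVP in the gas phase. A change of standard state leaves a 41.8 kcal/mol barrier in free energy (harmonic, 1 M) above the separated molecules at ωB97M-V/def2-TZVP//B3LYP-D3(BJ)/def2-SVP in the gas phase and a 42.1 kcal/mol barrier in free energy (low modes after Grimme, 1 M) above the separated molecules at ωB97M-V/def2-TZVP//B3LYP-D3(BJ)/def2-SVP in the gas phase.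

Next come other levels of theory on the same geometries. The barrier in electronic energy above the separated molecules in the gas phase, always with the saddle point and the minima on both sides as optimised at B3LYP-D3(BJ)/def2-SVP, comes to 23.3 kcal/mol at B3LYP-D3(BJ)/def2-SVP, 27.8 kcal/mol at B3LYP-D3(BJ)/def2-TZVP, 26.1 kcal/mol at ωB97X-D/def2-SVP, 29.9 kcal/mol at ωB97X-D/def2-TZVP and 29.1 kcal/mol at ωB97M-V/def2-TZVP. With B3LYP-D3(BJ)/def2-SVP as the reference, B3LYP-D3(BJ)/def2-TZVP//B3LYP-D3(BJ)/def2-SVP gives a barrier, counted from the separated molecules, that is 4.5 kcal/mol higher, in electronic energy in the gas phase. With B3LYP-D3(BJ)/def2-SVP as the reference, ωB97X-D/def2-SVP//B3LYP-D3(BJ)/def2-SVP gives a barrier, counted from the separated molecules, that is 2.8 kcal/mol higher, in electronic energy in the gas phase. With B3LYP-D3(BJ)/def2-SVP as the reference, ωB97X-D/def2-TZVP//B3LYP-D3(BJ)/def2-SVP gives a barrier, counted from the separated molecules, that is 6.6 kcal/mol higher, in electronic energy in the gas phase.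

The step leads to a reaction energy that comes to -30.9 kcal/mol in electronic energy between the minima at the two ends of the path at ωB97M-V/def2-TZVP//B3LYP-D3(BJ)/def2-SVP in the gas phase. Beside it stands a reaction energy that comes to -26.8 kcal/mol in electronic energy between the minima at the two ends of the path at B3LYP-D3(BJ)/def2-SVP in the gas phase. The separated molecules give a reaction energy that comes to -34.1 kcal/mol in electronic energy between the separate, relaxed molecules of the two sides at ωB97M-V/def2-TZVP//B3LYP-D3(BJ)/def2-SVP in the gas phase. The blind forecast of -40.0 kcal/mol for the reaction energy in electronic energy between the separate, relaxed molecules of the two sides at ωB97M-V/def2-TZVP//B3LYP-D3(BJ)/def2-SVP in the gas phase was 5.9 kcal/mol too low.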